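`C1CC1[N+:2](=[CH2:1])[O-:3].C[C:8](C)=[CH:7]C(F)(F)F`

Both reactions use the same dipole, `C1CC1[N+:2](=[CH2:1])[O-:3]`, with a cyclopropyl ring on N2, a methylene end at C1 and the oxygen O3. Both alkenes also carry the same two methyl groups on C8. Drawn out, the trifluoromethyl reaction is `C1CC1[N+:2](=[CH2:1])[O-:3].C[C:8](C)=[CH:7]C(F)(F)F>>C[C:8]1(C)[O:3][N:2](C2CC2)[CH2:1][C@@H:7]1C(F)(F)F` and the nitro reaction is `C1CC1[N+:2](=[CH2:1])[O-:3].C[C:8](C)=[CH:7][N+](=O)[O-]>>C[C:8]1(C)[O:3][N:2](C2CC2)[CH2:1][C@@H:7]1[N+](=O)[O-]`. In each, C1-C7 forms and O3-C8 forms, while C1-N2 drops to a single bond and C7-C8 drops to a single bond. The product ring holds five atoms: C1, N2, O3, C8 and C7, with the cyclopropyl ring still on N2.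

One thing differs, and that is the group on C7: trifluoromethyl in one alkene, `C[C:8](C)=[CH:7]C(F)(F)F`, and nitro in the other, `C[C:8](C)=[CH:7][N+](=O)[O-]`. C7 is a reacting atom, one that gains a bond, and the group hangs directly on it. As someone who makes these rings, I want to ask a few plain things before any number. What does this swap do to the barrier? Does it show in the new bonds at the transition state? Does it show in the charge on C7? Where does each step end?

For the energies, the level is ωB97M-V/def2-TZVP//B3LYP-D3(BJ)/def2-SVP in the gas phase, the energies are given in electronic energy and a barrier is counted from the separated molecules, unless something else is named. On the barrier itself, going from the trifluoromethyl member to the nitro member lowers the barrier in electronic energy above the separated molecules at ωB97M-V/def2-TZVP//B3LYP-D3(BJ)/def2-SVP in the gas phase by 2.8 kcal/mol, from 12.7 kcal/mol to 9.9 kcal/mol.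

Now the transition states, one member beside the other. In each member the calculation follows the exo transition state, and the reacting atoms form a ring of five atoms. Here by bond order is meant the Wiberg bond order in the IAO basis, by charge the IAO charge, at B3LYP-D3(BJ)/def2-SVP. The transition state is early in both members. The group stands on C7. The next bond to ask about is C1-C7, and then O3-C8: how far has each come? At the transition state of the trifluoromethyl member, C1-C7 and O3-C8 are about equally far along. And how evenly do the two bonds change in each member? The synchronicity at the transition state of the trifluoromethyl member, 1.00, is larger than that at the transition state of the nitro member, 0.88.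

Back to the atom that bears the group: what charge does C7 carry? The charge on C7 at the transition state of the nitro member, -0.18 e, is more positive than that at the transition state of the trifluoromethyl member, -0.27 e. For the remaining reacting atoms and the progress of the bonds, the two members are about the same in the mean share of their change in bond order that the two forming bonds have made, the charge on C1, the charge on O3 and the charge on C8, all at the transition state.

Then the end of the road, with the ring closed in both cases. The reaction energy in electronic energy between the separate, relaxed molecules of the two sides at ωB97M-V/def2-TZVP//B3LYP-D3(BJ)/def2-SVP in the gas phase for the trifluoromethyl member, -36.8 kcal/mol, and that for the nitro member, -36.1 kcal/mol, are about the same. Finally, for the method that produced the geometries, the barrier in electronic energy above the separated molecules at B3LYP-D3(BJ)/def2-SVP in the gas phase for the trifluoromethyl member, 7.3 kcal/mol, is higher than that for the nitro member, 5.8 kcal/mol.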